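In `C(/[CH:1]=[CH:4]/[C@@H:5](CCCCC=C)O)#CC#C[C@@H](O)CC.O=C1[N:9](C(=O)c2c1cccc2)[O:2]>>C(C#C[C@H](CC)O)#C/[CH:1]=[CH:4]/[C:5](CCCCC=C)O.C1(c2ccccc2C([N:9]1[OH:2])=O)=O` the bond H5-O2 has to form and the bond C5-H5 has to break. The drawing shows a hydrogen atom transfer to the phthalimide N-oxyl radical.

What sits on the carbon that gives up H5? In the substrate, C5 carries a hydroxyl group, a chain with a terminal double bond, and C4. C4 is joined by a double bond to C1, and C1 carries a chain with two triple bonds. In the drawn product C5 is a carbon radical with its hydroxyl group in place. The second hydroxyl group of the substrate, beyond the two triple bonds, is drawn the same on both sides, and so is the terminal double bond.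

What sits on the atom that takes up H5? In the phthalimide oxyl, O2 is bonded to N9, and N9 stands between the two carbonyl groups of the ring. In the drawn product O2 carries the former H5.

That leaves open questions. How long are the bonds that change at the transition state? Does the change reach beyond C5 into C4 and C1, and beyond O2 into N9?

The optimised transition state has 1.35 Å for H5-O2 and 1.26 Å for C5-H5 at the transition state. Beside these stand C5-H5 at 1.10 Å at the path's start and H5-O2 at 0.98 Å at the product end of the path.

What of the bond that holds O2? The computed geometries have an N9-O2 separation of 1.25 Å at the reactant end of the path, N9-O2 at 1.31 Å at the transition state and N9-O2 at 1.36 Å at the product end.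

Now the carbon frame next to C5. C5-C4 is drawn single and C4-C1 double on both sides of the reaction. Do their lengths stay the same? The computation finds C5-C4 measuring 1.50 Å at the reactant end, C5-C4 at 1.47 Å in the transition state and C5-C4 at 1.37 Å at the path's end. Next to these come C4-C1 at 1.33 Å at the path's reactant end, C4-C1 at 1.34 Å in the transition structure and C4-C1 at 1.41 Å at the end of the path.

What is the barrier? For the energies, barriers are counted from the complex of the two partners, in gas-phase free energy (298 K, 1 atm, low modes after Grimme). A neural network potential named OrbMol v2 gave both energies and geometries. The potential imitates ωB97M-V with def2-TZVPD. Each electronic energy carries a correction from a small network trained on related steps at the potential's target DFT level. The hydrogen transfer has a barrier that comes to 15.1 kcal/mol. The barrier is counted from a single conformer and arrangement of the partners, and a lower one may exist.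

And the balance of the step? The calculation yields an energy change of -11.8 kcal/mol from one end of the path to the other, with the products still together as one complex. The drawing leaves out a hydrogen bond from a hydroxyl hydrogen that stays on its atom to a carbonyl oxygen (two bonds from N9), present at all three points. The thermal terms were taken from the potential without the correction.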